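Two methyl groups sit next to the reacting atoms in `CC1(C)[N:3]=[CH:7][O:5][CH2:1]1>>CC1(C)[N:3]([CH:7]=[O:5])[CH2:1]1`, both on the ring carbon that joins N3 to C1. A class here gathers steps in which the same bonds change; in this step a carbon-nitrogen bond forms, a carbon-oxygen bond breaks, a carbon-oxygen single bond becomes a double bond and a carbon-nitrogen double bond becomes a single bond; its fellow members are steps that start from one molecule, from two public data sets, recomputed here. For the class it counts which bonds change and which of them share an atom, nothing else in the molecule; no member has more than 9 non-hydrogen atoms. The reactant is a ring of five atoms: N3, C7, O5, C1 and that dimethyl carbon. N3 bears no hydrogen and is joined to C7 by a double bond. C7 bears one hydrogen and stands between the nitrogen and the oxygen. O5 is the ring oxygen, joined by single bonds to C7 and to C1, and C1 is a methylene carbon with two hydrogens. In this step C1 changes partner: C1-O5 breaks and C1-N3 forms, a bond between the methylene carbon and the ring nitrogen. In the same step O5-C7 rises to a double bond and C7-N3 drops to a single bond. At the saddle point C1, N3, C7 and O5 form a ring of four atoms. The product has a new ring of three atoms, made of C1, N3 and the dimethyl carbon, and N3 now bears a formyl group in which O5 is the carbonyl oxygen and C7 holds its one hydrogen. Both barriers are electronic energies in the gas phase, counted from the minimum at the reactant end of the path, on geometries from B3LYP-D3(BJ)/def2-SVP. 62.7 kcal/mol at M06-2X/def2-TZVP, 60.2 kcal/mol at ωB97M-V/def2-TZVP: this step's barrier moves by -2.5 kcal/mol between the two. The class's own record, 50 steps computed alike: a median move of -2.9 kcal/mol, eight of ten from -4.6 kcal/mol to -2.2 kcal/mol: this step lies inside that span. Take the barrier at M06-2X/def2-TZVP of a next step computed alike and add the median of its class; the barrier at ωB97M-V/def2-TZVP should lie within 1.7 kcal/mol of that: of the steps counted, eight of ten or more bear that out. Taken as it is, this step's barrier at M06-2X/def2-TZVP misses the one at ωB97M-V/def2-TZVP by 2.5 kcal/mol; the class's median added gives a sum of 59.8 kcal/mol, 0.4 kcal/mol away: within the allowance. This step is itself among the 50 steps counted.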